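`[BH3-:1][NH3+:5].COC[C:9](c1ccncc1)=[O:3]>>[BH2:1][NH2:5].COC[C@@H:9](c1ccncc1)[OH:3]`

`[BH3-:1][NH3+:5].COC[C:9](c1ccc(Cl)cc1)=[O:3]>>[BH2:1][NH2:5].COC[C@@H:9](c1ccc(Cl)cc1)[OH:3]`

The pair shown is made of two reactions of a single class: from left to right as drawn, a transfer of two hydrogens from an amine borane to a carbonyl group each time.

Both the 4-pyridyl member and the 4-chlorophenyl member have the same amine borane on the left-hand side and the same boron-nitrogen molecule on the right-hand side. In both, the partner on the left is a ketone whose carbonyl carbon C9 bears a methoxymethyl group. On the left, C9 is double-bonded to O3, B1 carries the hydrogen H1, and N5 carries the hydrogen H5. On the right, an alcohol stands beside the boron-nitrogen molecule. H5-O3 and H1-C9 are new bonds there. H5-N5 and B1-H1 are gone. C9-O3 drops to a single bond.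

One group is changed. The 4-pyridyl member has a 4-pyridyl ring on C9, and the 4-chlorophenyl member has a 4-chlorophenyl ring there. On each side of each reaction, this ring is bonded directly to C9, an atom whose bonds change. The spot that differs lies in the ring, opposite the ring carbon bonded to C9: the 4-pyridyl member has a ring nitrogen at that spot, and the 4-chlorophenyl member has a carbon bearing chlorine.

Reaction energies are ranked with their signs, the more negative being the lower, and not ranked at 1.0 kcal/mol or less apart; for both members the reaction energy is taken between the separate, relaxed molecules of the two sides, right-hand side less left-hand side; structures are not part of the comparison: reactants and products are the gas-phase ones in both media; only the medium changes; the reaction energies stay electronic and at B3LYP-D3(BJ)/def2-SVP.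

In the gas phase, -21.5 kcal/mol is computed as the reaction energy of the 4-pyridyl member, -19.5 kcal/mol as that of the 4-chlorophenyl member; the difference comes to 2.0 kcal/mol, and the lower value belongs to the 4-pyridyl member.

The 4-pyridyl member's reaction energy in a conductor-like polarizable continuum model of acetonitrile amounts to -11.1 kcal/mol, the 4-chlorophenyl member's to -9.3 kcal/mol: a difference of 1.8 kcal/mol, and the 4-pyridyl member lies lower.

Run the 4-chlorophenyl member's reaction forwards and the 4-pyridyl member's backwards, on paper: the energy of that exchange is the 4-chlorophenyl member's reaction energy less the 4-pyridyl member's.

The shifts from the gas phase to the conductor-like model of acetonitrile are +10.4 kcal/mol (the 4-pyridyl member) and +10.2 kcal/mol (the 4-chlorophenyl member): the difference goes from +2.0 kcal/mol to +1.8 kcal/mol, a change of 0.2 kcal/mol.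

The count for this class covers 271 pairs built from 249 reactions: 0.6 kcal/mol is the median size of a difference's change, 10.4 kcal/mol that of a reaction energy's shift; in eight pairs out of ten the change is 1.3 kcal/mol or less; a lower member can be named in the gas phase in 198 pairs: in the conductor-like model of acetonitrile the same member is lower in 183, the other in 1, and the call is too close in 14; this pair is part of that count.

If a further pair from the class is to be judged, the difference in the conductor-like model of acetonitrile can be put equal to the one in the gas phase, a rule that is off by 1.3 kcal/mol or less eight times out of ten; the lower member stays the lower in 183 of 198 pairs that can be ranked; single reaction energies are shifted at least twice as much, 10.4 kcal/mol against 0.6 kcal/mol in the median; the 1.3 kcal/mol reflects how the differences scatter, not how accurate the continuum model is.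

Carried over unchanged, this pair's difference would be off by 0.2 kcal/mol, within the 1.3 kcal/mol allowed; in the gas phase as in the conductor-like model of acetonitrile, the lower reaction energy belongs to the 4-pyridyl member.

How often such an estimate holds was counted on some computed cases of the class; for further cases it may hold less often.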